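Start with the drawing, before any energy: `C=C/[CH:6]=[C:9](C(=O)NC)\[CH:5]=[CH:8]/[CH3:1]>>C=C[CH2:6]/[C:9](C(=O)NC)=[CH:5]\[CH:8]=[CH2:1]`. On the left, C1 is the carbon of a methyl group, holds H1 and is bonded to C8. C6, the carbon that holds H1 on the right, carries a vinyl group, and its neighbour C9 carries a methylamide group. C5 and C8, which lie between C9 and C1, carry hydrogen and nothing else.

The step drawn here, read from left to right, is a [1,5]-sigmatropic hydrogen shift.

What has to change for the left side to become the right side? H1-C1 breaks and H1-C6 forms. C1-C8 rises to a double bond, C5-C9 rises to a double bond, C8-C5 drops to a single bond and C9-C6 drops to a single bond.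

That drawing puts no price on the step. How high is the saddle point, how do the two ends lie against each other, and how much of each number belongs to the level chosen? A sceptic first asks where the structures come from: the saddle point and the minima on both sides were optimised at B3LYP-D3(BJ)/def2-SVP, and every other level named below is a single point on those structures. The level is B3LYP-D3(BJ)/def2-SVP in the gas phase, the energies are given in electronic energy and a barrier is counted from the reactant at its lowest located minimum, unless something else is named.

On those terms the calculation finds a 39.4 kcal/mol barrier at B3LYP-D3(BJ)/def2-SVP in the gas phase, in electronic energy, above the reactant at its lowest located minimum. The step as a whole comes with a reaction energy of 4.9 kcal/mol at B3LYP-D3(BJ)/def2-SVP in the gas phase, in electronic energy, between the reactant and the product, each at its lowest located minimum.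

How much of that rests on the basis set? Keeping the functional and changing the basis set yields a 40.9 kcal/mol barrier at B3LYP-D3(BJ)/def2-TZVP//B3LYP-D3(BJ)/def2-SVP in the gas phase, in electronic energy, above the reactant at its lowest located minimum. Alongside it stands a reaction energy of 4.8 kcal/mol at B3LYP-D3(BJ)/def2-TZVP//B3LYP-D3(BJ)/def2-SVP in the gas phase, in electronic energy, between the reactant and the product, each at its lowest located minimum. Going from B3LYP-D3(BJ)/def2-SVP to B3LYP-D3(BJ)/def2-TZVP//B3LYP-D3(BJ)/def2-SVP, in electronic energy in the gas phase, raises the barrier, counted from the reactant at its lowest located minimum, by 1.5 kcal/mol.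

And what of the functional? Two levels keep the basis set of the geometry's level and change the functional. The first of the two brings a 37.7 kcal/mol barrier at PBE0-D3(BJ)/def2-SVP//B3LYP-D3(BJ)/def2-SVP in the gas phase, in electronic energy, above the reactant at its lowest located minimum. Next to that barrier comes a reaction energy of 5.1 kcal/mol at PBE0-D3(BJ)/def2-SVP//B3LYP-D3(BJ)/def2-SVP in the gas phase, in electronic energy, between the reactant and the product, each at its lowest located minimum. Going from B3LYP-D3(BJ)/def2-SVP to PBE0-D3(BJ)/def2-SVP//B3LYP-D3(BJ)/def2-SVP, in electronic energy in the gas phase, lowers the barrier, counted from the reactant at its lowest located minimum, by 1.7 kcal/mol. The second of the two brings a 41.3 kcal/mol barrier at ωB97X-D/def2-SVP//B3LYP-D3(BJ)/def2-SVP in the gas phase, in electronic energy, above the reactant at its lowest located minimum. Its companion for the two ends is a reaction energy of 4.5 kcal/mol at ωB97X-D/def2-SVP//B3LYP-D3(BJ)/def2-SVP in the gas phase, in electronic energy, between the reactant and the product, each at its lowest located minimum. Going from B3LYP-D3(BJ)/def2-SVP to ωB97X-D/def2-SVP//B3LYP-D3(BJ)/def2-SVP, in electronic energy in the gas phase, raises the barrier, counted from the reactant at its lowest located minimum, by 1.9 kcal/mol.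

One level remains, and it differs from the geometry's level in functional and in basis set both. What does it give for the same structures? The calculation there has a 43.0 kcal/mol barrier at M06-2X/6-31G(d)//B3LYP-D3(BJ)/def2-SVP in the gas phase, in electronic energy, above the reactant at its lowest located minimum. For the two ends it has a reaction energy of 4.7 kcal/mol at M06-2X/6-31G(d)//B3LYP-D3(BJ)/def2-SVP in the gas phase, in electronic energy, between the reactant and the product, each at its lowest located minimum. Going from B3LYP-D3(BJ)/def2-SVP to M06-2X/6-31G(d)//B3LYP-D3(BJ)/def2-SVP, in electronic energy in the gas phase, raises the barrier, counted from the reactant at its lowest located minimum, by 3.6 kcal/mol.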